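`C[C:5](=O)[O:2]/[C:7](C)=[C:1](/C1CC1)[C:9](C(F)(F)F)=[O:6]`

Trust nothing but the drawing to begin with. The acetyl group, with its carbon C5, sits on O2. O2 sits on C7, and C7 also bears a methyl group. C7 is double-bonded to C1, which bears a cyclopropyl ring, and C1 is joined to C9. C9 bears a trifluoromethyl group and the carbonyl oxygen O6.

Written out with its labels, the step is `C[C:5](=O)[O:2]/[C:7](C)=[C:1](/C1CC1)[C:9](C(F)(F)F)=[O:6]>>C[C:5](=O)[O:6]/[C:9](C(F)(F)F)=[C:1](/C1CC1)[C:7](C)=[O:2]`. The step drawn here, read from left to right, is a 1,5-shift of an acyl group between the two oxygens of an enol ester of a 1,3-dicarbonyl compound.

What has to change? O6-C5 forms and O2-C5 breaks. C7-O2 rises to a double bond, and so does C9-C1. O6-C9 drops to a single bond, and so does C1-C7.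

What would one predict from these structures alone? The forecaster pictured C5 bridging O2 and O6 at a single saddle. It concluded that the path should run in one stage with no intermediate. The forecaster reasoned that the trifluoromethyl group on C9 should favour the enol ester on that side, and that the product should lie somewhat lower than the reactant. That pull was expected to keep the transition state central. The forecaster argued that O6 would offer a lone pair to an electrophilic C5, so O6-C5 should change before O2-C5. It expected a high barrier, since a strong ester bond would break with only partial compensation.

Now to the calculation. Unless something else is named, an energy here is an electronic energy at B3LYP-D3(BJ)/def2-SVP in the gas phase, and a barrier is counted from the minimum at the reactant end of the path. Bond orders are Wiberg bond orders in the IAO basis.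

How long are O6-C5 and O2-C5 at the outset of the stretch? 1% into the stretch of the path in which the bonds change, the electronic energy at B3LYP-D3(BJ)/def2-SVP in the gas phase stands at 1.9 kcal/mol above the minimum at the reactant end of the path; O6-C5 is 2.39 Å long (bond order 0.04), O2-C5 is 1.41 Å long (0.91).

Where does the saddle between O2 and O6 stand? The transition state lies at 57% of the stretch of the path in which the bonds change. The blind forecast that the transition state would be central holds: judged by how far the bond changes have come at the transition state, 51% on average (under 40% early, over 60% late), the transition state is central; the per cent of the stretch says where it lies on the way, which is another measure.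

How high is that saddle over C5? The calculation returns a barrier in electronic energy above the minimum at the reactant end of the path at ωB97M-V/def2-TZVP//B3LYP-D3(BJ)/def2-SVP in the gas phase that comes to 15.5 kcal/mol. Beside it stands a barrier in electronic energy above the minimum at the reactant end of the path at B3LYP-D3(BJ)/def2-SVP in the gas phase that comes to 13.1 kcal/mol. Concerning the height, the blind forecast of 30.0 kcal/mol for the barrier in electronic energy above the minimum at the reactant end of the path at B3LYP-D3(BJ)/def2-SVP in the gas phase was 16.9 kcal/mol too high.

Do O6-C5 and O2-C5 change together or one after the other? O6-C5 is half changed at 59% of the stretch of the path in which the bonds change, and O2-C5 is half changed at 55% of that stretch. On the sequence itself, the blind forecast that O6-C5 would change before O2-C5 along the path stays open: the calculation does not settle it.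

Is there any stop, any intermediate, between the two ends? The forecast that the path would run in one stage holds: the path runs in one stage.

And on the far side of the saddle, how much of O2-C5 remains? 76% into the stretch of the path in which the bonds change, the electronic energy at B3LYP-D3(BJ)/def2-SVP in the gas phase stands at 8.0 kcal/mol above the minimum at the reactant end of the path; O6-C5 is 1.50 Å long (bond order 0.77), O2-C5 is 2.05 Å long (0.17).

At 76% of that stretch the path is not yet at its end: the energy there lies 7.2 kcal/mol above the minimum at the product end of the path. The whole step carries a reaction energy in electronic energy between the minima at the two ends of the path at B3LYP-D3(BJ)/def2-SVP in the gas phase that comes to 0.8 kcal/mol.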